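`C[C:2]1=[CH:4][CH:9]=[CH:3]C1.FC(F)C[CH:5]=[O:8]>>C[C@:2]12C[C@H:3]([CH:9]=[CH:4]1)[C@H:5](CC(F)F)[O:8]2`

`Cl[C:2]1=[CH:4][CH:9]=[CH:3]C1.FC(F)C[CH:5]=[O:8]>>FC(F)C[C@@H:5]1[C@H:3]2C[C@:2](Cl)([CH:4]=[CH:9]2)[O:8]1`

The pair shown is made of two reactions of a single class: each time, from left to right as drawn, a hetero-Diels-Alder reaction of a diene with a heterodienophile.

The methyl member and the chloro member share the aldehyde `[O:8]=[CH:5]CC(F)F`, in which C5 is doubly bonded to O8 and carries a difluoroethyl chain. On the left-hand side of each reaction, this aldehyde stands beside a five-membered carbon ring with the double bonds C4-C2 and C3-C9, in which a methylene carbon joins C2 and C3. On the right-hand side of each stands one bicyclic molecule. Its six-membered ring runs through C2, C4, C9, C3, C5 and O8, and the methylene carbon bridges C2 and C3. In both members, two bonds are new on the right-hand side: C3-C5 forms and C2-O8 forms. C4-C2 drops to a single bond, C3-C9 drops to a single bond, and C5-O8 drops to a single bond, while C9-C4 rises to a double bond. The one group that is changed stands on C2: a methyl group in the methyl member, a chloro group in the chloro member. On the left-hand side, that group sits on a carbon of the double bond C4-C2. On the right-hand side, it sits on the same carbon, now also bonded to O8. On both sides, it stands directly on an atom whose bonds change.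

The same structures, those optimised at B3LYP-D3(BJ)/def2-SVP, are used at both levels; either member's reaction energy is a difference between the separate, relaxed molecules of the two sides: right-hand side less left-hand side; two reaction energies within 1.0 kcal/mol of each other are too close to call; otherwise the more negative one is named as the lower; what is compared throughout is the electronic reaction energy in the gas phase.

The methyl member has a reaction energy of -13.8 kcal/mol at B3LYP-D3(BJ)/def2-SVP, the chloro member one of -12.3 kcal/mol; the difference comes to 1.5 kcal/mol, and the lower value belongs to the methyl member.

The reaction energies at ωB97M-V/def2-TZVP are -16.8 kcal/mol (the methyl member) and -14.8 kcal/mol (the chloro member): a difference of 2.0 kcal/mol, and the methyl member lies lower.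

The difference, the chloro member's reaction energy less the methyl member's, is what a formal exchange would cost or give: the chloro member's reaction forwards together with the methyl member's backwards.

From B3LYP-D3(BJ)/def2-SVP to ωB97M-V/def2-TZVP, -3.0 kcal/mol is the shift of the methyl member's reaction energy and -2.5 kcal/mol that of the chloro member's; the difference between the two changes by 0.5 kcal/mol, from +1.5 kcal/mol to +2.0 kcal/mol.

In this class, where 1,499 pairs of 1,358 reactions are counted, the median shift of a reaction energy is 1.3 kcal/mol in size, the median change of a difference 0.5 kcal/mol; eight in ten differences change by 1.3 kcal/mol or less; a lower member is named at B3LYP-D3(BJ)/def2-SVP in 1,075 pairs; at ωB97M-V/def2-TZVP that member stays lower in 960, gives way in 2, and the call is too close in 113; the pairs counted for the class include this pair.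

If a further pair from the class is to be judged, carry the difference at B3LYP-D3(BJ)/def2-SVP over unchanged; eight times out of ten the difference at ωB97M-V/def2-TZVP lies within 1.3 kcal/mol of that; the ranking is kept in 960 of 1,075 ranked pairs; one reaction energy alone shifts by 1.3 kcal/mol in the median, at least double the 0.5 kcal/mol of a difference; the accuracy of either level is not what these counts test.

In this pair the difference changes by 0.5 kcal/mol, within the rule's 1.3 kcal/mol; and the methyl member keeps the lower reaction energy from B3LYP-D3(BJ)/def2-SVP to ωB97M-V/def2-TZVP.

How often such an estimate holds was counted on some computed cases of the class; for further cases it may hold less often.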